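Question: for the loss of dinitrogen from `[H]/N=[C:8](C)/[N:7]=[N:5]\[O:2]C`, how high is the barrier, and how does the number depend on the level at which it is evaluated?

Answer. The bonds come before anything else. C8-O2 forms; C8-N7 breaks and O2-N5 breaks. The labelled reaction is `[H]/N=[C:8](C)/[N:7]=[N:5]\[O:2]C>>[H]/N=[C:8](\C)[O:2]C.[N:5]#[N:7]`. In the reactant the imine carbon C8 carries a methyl group, the imine nitrogen and N7. N7 is doubly bonded to N5, and N5 holds the methoxy oxygen O2. The chain therefore reads C8, N7, N5, O2, and the oxygen at its end has to reach the carbon at its start. Once the new bond is made and the two old ones are gone, N5 and N7 are bonded only to each other and leave as `[N:5]#[N:7]`, while the methoxy group sits on C8 in `[H]/N=[C:8](\C)[O:2]C`. N5-N7, drawn double in the reactant, is drawn triple in the product. At the saddle point the reacting atoms C8, N7, N5 and O2 form a ring of four atoms.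

The saddle point and the minima on both sides of it were optimised at B3LYP-D3(BJ)/def2-SVP in the gas phase; each of the other levels is a single point on those same geometries. Two things are open. How high is the barrier at each level? By how much does each number differ from that of the geometry's own level?

A convention is needed before any energy is quoted: energies are given in electronic energy at B3LYP-D3(BJ)/def2-SVP in the gas phase, unless something else is named, and a barrier is counted from the minimum at the reactant end of the path.

For the geometry's own level the calculation gives a barrier in electronic energy above the minimum at the reactant end of the path at B3LYP-D3(BJ)/def2-SVP in the gas phase that comes to 29.1 kcal/mol. The same functional and basis set with the dispersion term left out yield a barrier in electronic energy above the minimum at the reactant end of the path at B3LYP/def2-SVP//B3LYP-D3(BJ)/def2-SVP in the gas phase that comes to 30.5 kcal/mol. Next comes a barrier in electronic energy above the minimum at the reactant end of the path at M06-2X/def2-TZVP//B3LYP-D3(BJ)/def2-SVP in the gas phase that comes to 34.4 kcal/mol. The fourth value is a barrier in electronic energy above the minimum at the reactant end of the path at ωB97M-V/def2-TZVP//B3LYP-D3(BJ)/def2-SVP in the gas phase that comes to 32.7 kcal/mol.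

What do the same four levels say of the reaction energy? Between the two end minima there is a -73.0 kcal/mol reaction energy in electronic energy between the minima at the two ends of the path at B3LYP-D3(BJ)/def2-SVP in the gas phase. Beside it stands a -73.1 kcal/mol reaction energy in electronic energy between the minima at the two ends of the path at B3LYP/def2-SVP//B3LYP-D3(BJ)/def2-SVP in the gas phase. The third level has a -82.2 kcal/mol reaction energy in electronic energy between the minima at the two ends of the path at M06-2X/def2-TZVP//B3LYP-D3(BJ)/def2-SVP in the gas phase. The fourth has a -80.1 kcal/mol reaction energy in electronic energy between the minima at the two ends of the path at ωB97M-V/def2-TZVP//B3LYP-D3(BJ)/def2-SVP in the gas phase.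

Now the shifts of the barrier against the geometry's own level, in the same order of levels. Going from B3LYP-D3(BJ)/def2-SVP to B3LYP/def2-SVP//B3LYP-D3(BJ)/def2-SVP, in electronic energy in the gas phase, raises the barrier, counted from the minimum at the reactant end of the path, by 1.4 kcal/mol. Going from B3LYP-D3(BJ)/def2-SVP to M06-2X/def2-TZVP//B3LYP-D3(BJ)/def2-SVP, in electronic energy in the gas phase, raises the barrier, counted from the minimum at the reactant end of the path, by 5.3 kcal/mol. Going from B3LYP-D3(BJ)/def2-SVP to ωB97M-V/def2-TZVP//B3LYP-D3(BJ)/def2-SVP, in electronic energy in the gas phase, raises the barrier, counted from the minimum at the reactant end of the path, by 3.6 kcal/mol.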